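Which bonds have to be made and which broken to get across `C[S:2][O:7][C@H:8](c1c(F)c(F)c(F)c(F)c1F)[C:3]#[CH:5]>>C[S@@:2]([CH:5]=[C:3]=[CH:8]c1c(F)c(F)c(F)c(F)c1F)=[O:7]`, and what does each molecule look like?

C5-S2 has to form, and C8-O7 has to break. The step drawn here, read from left to right, is a [2,3]-sigmatropic rearrangement of a propargylic sulfenate to an allenyl sulfoxide.

Start with the left-hand side. The reactant is the sulfenate, and its sulfur atom S2 has two partners: a methyl group and O7, held by a single bond. O7 is joined in turn to C8, the carbon that links the oxygen to the alkyne. C8 is a stereocentre as drawn, and it carries one hydrogen, a pentafluorophenyl ring and C3. All five free positions of that aromatic ring bear a fluorine atom. C3 is tied by a triple bond to C5, the end of the alkyne, and C5 carries one hydrogen.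

Now take the right-hand side. The product is the sulfoxide, and S2 has three partners there: the methyl group, O7 and C5. S2 is the stereocentre of this side as drawn. O7-S2 rises to a double bond, and O7 has no other partner. C3-C8 rises to a double bond as well. C5-C3, a triple bond in the reactant, is a double bond in the product, and C3 stands between two double bonds in the allene chain. C5 has its hydrogen and the new bond to sulfur, while C8 has its hydrogen and the pentafluorophenyl ring. At the transition state, the reacting atoms S2, O7, C8, C3 and C5 form a ring of five atoms.

One set of geometries, optimised at B3LYP-D3(BJ)/def2-SVP, serves both levels; reaction energies are differences between the reactant and the product, each at its lowest located minimum; electronic energies in the gas phase are used throughout. This step's reaction energy reads -0.8 kcal/mol at B3LYP-D3(BJ)/def2-SVP and -7.5 kcal/mol at ωB97M-V/def2-TZVP; that is a shift of -6.7 kcal/mol. For this class (89 counted steps), the shift has a median of -7.8 kcal/mol, eight of ten from -9.2 kcal/mol to -6.7 kcal/mol; among those counted, this step lies at the upper end of that span. Given a further step of the class, take 7.8 kcal/mol off its reaction energy at B3LYP-D3(BJ)/def2-SVP to estimate the one at ωB97M-V/def2-TZVP, usually to within 1.4 kcal/mol, that span's farthest reach from its median; what the margin covers is the shift's spread among the counted steps, not the error of either level. Applied to this step, the rule turns -0.8 kcal/mol into -8.6 kcal/mol (less 7.8 kcal/mol); at ωB97M-V/def2-TZVP the calculation gives -7.5 kcal/mol, 1.1 kcal/mol away, inside the margin.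

How often such an estimate holds was counted on some computed cases of the class; for further cases it may hold less often.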